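In `C[S@:9](=[O:3])[S:5][CH2:4]c1cc(F)cc(F)c1>>C[S:9][OH:3].Fc1cc(F)cc([CH:4]=[S:5])c1` one bond has to be made, H4-O3, and two have to be broken, H4-C4 and S5-S9. The step drawn here, read from left to right, is a syn elimination of a thiosulfinate over five centres, giving a thiocarbonyl compound and a sulfenic acid. The reactant `C[S@:9](=[O:3])[S:5][CH2:4]c1cc(F)cc(F)c1` is a single molecule. S9 is a stereocentre as drawn and carries a methyl group, the doubly bound oxygen O3, and S5. S5 links S9 to C4, a methylene carbon that bears H4, a second hydrogen and a phenyl ring with a fluorine atom in each of its two meta positions. O3 and H4 are joined through S9, S5 and C4, a chain of five atoms whose ends are the atoms of the new bond. At the saddle point these reacting atoms form a ring of five atoms. In the sulfenic acid `C[S:9][OH:3]`, S9-O3 drops to a single bond, and O3 now bears the former H4. In the thiocarbonyl compound `Fc1cc(F)cc([CH:4]=[S:5])c1`, C4-S5 rises to a double bond, and C4 now bears the aryl ring and one hydrogen. Counted from the reactant at its lowest located minimum: electronic energies, gas phase, geometries from B3LYP-D3(BJ)/def2-SVP throughout. From M06-2X/def2-TZVP to ωB97M-V/def2-TZVP this step's barrier goes from 23.0 kcal/mol to 25.0 kcal/mol: by +2.0 kcal/mol. In its class the 96 steps computed alike have a median move of +2.1 kcal/mol; eight of ten moves range from +1.8 kcal/mol to +2.2 kcal/mol: this step lies inside that span. The barrier at ωB97M-V/def2-TZVP of a next step computed alike is estimated by its barrier at M06-2X/def2-TZVP with the class's median added, give or take 0.3 kcal/mol: eight of ten or more of the counted steps lay inside. Left as they are, this step's two barriers are 2.0 kcal/mol apart; counting the median in, the sum is 25.1 kcal/mol, the distance 0.1 kcal/mol: within the allowance. This step is one of the 96 steps counted.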